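Each reacting atom in this pair of molecules can be told apart by what it carries. In `c1ccc([C:4]#[N+:6][CH2-:8])cc1` a three-atom chain runs from C4 through N6 to C8: C4 bears the phenyl ring and no hydrogen, N6 stands in the middle and is drawn positive, and C8 is a methylene end drawn negative. In `N#CC[CH:3]=[CH2:7]` the double bond joins C3 and C7: C3 bears one hydrogen and a methylene group that leads on to the cyano group, while C7 is a methylene end with no other group on it. The two ends of the chain are unlike, and the two ends of the double bond are unlike, so two pairings of ends exist.

Each pairing makes two new carbon-carbon bonds and closes a five-membered ring with one nitrogen in it. On the substituted carbon at unsubstituted carbon path, the phenyl-bearing C4 meets the unsubstituted C7: C4-C7 forms and C8-C3 forms, as drawn in `c1ccc([C:4]#[N+:6][CH2-:8])cc1.N#CC[CH:3]=[CH2:7]>>N#CC[C@H:3]1[CH2:8][N:6]=[C:4](c2ccccc2)[CH2:7]1`. On the substituted carbon at substituted carbon path, C4-C3 forms and C8-C7 forms, as drawn in `c1ccc([C:4]#[N+:6][CH2-:8])cc1.N#CC[CH:3]=[CH2:7]>>N#CC[C@@H:3]1[C:4](c2ccccc2)=[N:6][CH2:8][CH2:7]1`. On either path C3-C7 drops to a single bond and C4-N6 drops from a triple to a double bond. The two products differ in the placing of their groups: in `N#CC[C@H:3]1[CH2:8][N:6]=[C:4](c2ccccc2)[CH2:7]1` C7 stands between C3 and C4 in the ring, and in `N#CC[C@H:3]1[CH2:7][CH2:8][N:6]=[C:4]1c1ccccc1` C3 and C4 are directly bonded.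

The same four carbon atoms take part on both paths, and the same two molecules start both. That leaves four open questions. How far have the new bonds come at each transition state? Are the two bonds of one path equally far along? How high is each barrier? How do the two products compare in energy?

Bond orders are Wiberg bond orders in the IAO basis, at B3LYP-D3(BJ)/def2-SVP. C4-C7 stands at 26% of its change in bond order at the transition state of the substituted carbon at unsubstituted carbon path, and C8-C3 stands at 24% of its change in bond order. The other pairing of ends comes next. C4-C3 stands at 23% of its change in bond order at the transition state of the substituted carbon at substituted carbon path, and C8-C7 stands at 25% of its change in bond order.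

For the energies that come now, the level is ωB97M-V/def2-TZVP//B3LYP-D3(BJ)/def2-SVP in the gas phase, the energies are given in electronic energy and a barrier is counted from the separated molecules, unless something else is named. As for the height of the two barriers, going from the substituted carbon at substituted carbon path to the substituted carbon at unsubstituted carbon path raises the barrier in electronic energy above the separated molecules at ωB97M-V/def2-TZVP//B3LYP-D3(BJ)/def2-SVP in the gas phase by 1.9 kcal/mol, from 3.3 kcal/mol to 5.2 kcal/mol. The substituted carbon at substituted carbon path is favoured over the substituted carbon at unsubstituted carbon path, of the paths computed.

How do the two transition states compare in structure? Which of the two new bonds has come further on each path? At the transition state of the substituted carbon at unsubstituted carbon path, C4-C7 and C8-C3 are about equally far along. C8-C7 and C4-C3 are about equally far along at the transition state of the substituted carbon at substituted carbon path. Set side by side, the two paths are about the same in the mean share of their change in bond order that the two forming bonds have made and the synchronicity, all at the transition state. Where on its path does each saddle point stand? The transition state is early in both paths.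

The products remain, with their two placings of the groups on the ring. The reaction energy in electronic energy between the separate, relaxed molecules of the two sides at ωB97M-V/def2-TZVP//B3LYP-D3(BJ)/def2-SVP in the gas phase on the substituted carbon at unsubstituted carbon path, -79.7 kcal/mol, is lower than that on the substituted carbon at substituted carbon path, -78.5 kcal/mol.

The method that supplied the geometries gives its own pair of barriers for the same two structures. The barrier in electronic energy above the separated molecules at B3LYP-D3(BJ)/def2-SVP in the gas phase on the substituted carbon at substituted carbon path, 0.2 kcal/mol, is lower than that on the substituted carbon at unsubstituted carbon path, 1.6 kcal/mol.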